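Let's read this series off the board. Look first at the reacting atoms and at what sits on them. One partner is the same in all eleven members: `C[C:5](C)=[CH2:8]`, where C5 carries two methyl groups and C8 is a methylene end. The other partner is an azide, a chain of three nitrogens, and you can see it in the methyl member, `C[N:9]=[N+:6]=[N-:3]`. N3 at the far end is bare, N6 stands in the middle, and N9 bears the group that varies.

What has to happen in every member? Take the 3-chlorophenyl member: `Clc1cccc([N:9]=[N+:6]=[N-:3])c1.C[C:5](C)=[CH2:8]>>C[C:5]1(C)[N:9](c2cccc(Cl)c2)[N:6]=[N:3][CH2:8]1`. Two bonds form, N9-C5 and N3-C8. C5-C8 drops to a single bond, and N9-N6 drops to a single bond. At the transition state the reacting atoms form a ring of five atoms: N9, N6, N3, C8 and C5.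

What differs, then? The group on N9, and that group is bonded directly to a reacting atom. You can sort the eleven by the atom that this group puts on N9. Methyl, ethyl and isopropyl attach a saturated carbon chain. Allyl, `C=CC[N:9]=[N+:6]=[N-:3]`, also attaches a saturated carbon, with a double bond beyond it. Vinyl, `C=C[N:9]=[N+:6]=[N-:3]`, attaches a double-bonded carbon. The other six attach a carbon of a benzene ring, and there the place of the halogen is what you compare. 2-chlorophenyl, `[N-:3]=[N+:6]=[N:9]c1ccccc1Cl`, has its chlorine on the ring carbon next to the one bonded to N9. In 3-chlorophenyl and 3-fluorophenyl one ring carbon lies between the two, and in 4-chlorophenyl and 4-fluorophenyl the halogen stands opposite the carbon bonded to N9. Pentafluorophenyl, `[N-]=[N+]=Nc1c(F)c(F)c(F)c(F)c1F`, has fluorine on all five other ring carbons.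

Does that group shift the height of the barrier? And which other quantity changes along with it? For the energies that come next, unless something else is named, an energy here is an electronic energy at ωB97M-V/def2-TZVP on geometries from B3LYP-D3(BJ)/def2-SVP in the gas phase, and a barrier is counted from the separated molecules.

The calculation finds that the lowest barriers in electronic energy above the separated molecules at ωB97M-V/def2-TZVP//B3LYP-D3(BJ)/def2-SVP in the gas phase in the series are about the same: 17.4 kcal/mol for the 2-chlorophenyl member and 17.5 kcal/mol for the pentafluorophenyl member. Of the other ring members, the barrier in electronic energy above the separated molecules at ωB97M-V/def2-TZVP//B3LYP-D3(BJ)/def2-SVP in the gas phase for the 3-chlorophenyl member, 19.7 kcal/mol, and that for the 4-fluorophenyl member, 19.9 kcal/mol, are about the same. Likewise, the barrier in electronic energy above the separated molecules at ωB97M-V/def2-TZVP//B3LYP-D3(BJ)/def2-SVP in the gas phase for the 4-chlorophenyl member, 19.8 kcal/mol, and that for the 3-fluorophenyl member, 19.8 kcal/mol, are about the same. Now turn to the chains, where the barrier in electronic energy above the separated molecules at ωB97M-V/def2-TZVP//B3LYP-D3(BJ)/def2-SVP in the gas phase for the methyl member, 21.1 kcal/mol, and that for the ethyl member, 21.1 kcal/mol, are about the same. Beside those two stands a barrier for the allyl member of 21.1 kcal/mol in electronic energy above the separated molecules at ωB97M-V/def2-TZVP//B3LYP-D3(BJ)/def2-SVP in the gas phase. Setting the vinyl group next to the branched chain, the barrier in electronic energy above the separated molecules at ωB97M-V/def2-TZVP//B3LYP-D3(BJ)/def2-SVP in the gas phase for the vinyl member, 20.9 kcal/mol, and that for the isopropyl member, 21.2 kcal/mol, are about the same. The whole series spans a range of 3.8 kcal/mol between the lowest and the highest value of the barrier in electronic energy above the separated molecules at ωB97M-V/def2-TZVP//B3LYP-D3(BJ)/def2-SVP in the gas phase in the series.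

Now go to the saddle point itself. From here on, the charges are IAO charges and the bond orders are of Wiberg's kind, in the IAO basis, at B3LYP-D3(BJ)/def2-SVP. Where on the path does it lie? The transition state is early in all eleven members.

What do the two new bonds measure there? Among the ring members the optimised structures have N9-C5 at 2.23 Å and N3-C8 at 2.08 Å at the transition state of the 2-chlorophenyl member, N9-C5 at 2.28 Å and N3-C8 at 2.02 Å at the transition state of the pentafluorophenyl member and N9-C5 at 2.27 Å and N3-C8 at 2.06 Å at the transition state of the 3-chlorophenyl member. The other three ring members have N9-C5 at 2.26 Å and N3-C8 at 2.07 Å at the transition state of the 4-fluorophenyl member, N9-C5 at 2.26 Å and N3-C8 at 2.07 Å at the transition state of the 4-chlorophenyl member and N9-C5 at 2.26 Å and N3-C8 at 2.06 Å at the transition state of the 3-fluorophenyl member. The chains give N9-C5 at 2.20 Å and N3-C8 at 2.12 Å at the transition state of the methyl member, N9-C5 at 2.20 Å and N3-C8 at 2.12 Å at the transition state of the ethyl member and N9-C5 at 2.20 Å and N3-C8 at 2.11 Å at the transition state of the allyl member. For the remaining two you find N9-C5 at 2.19 Å and N3-C8 at 2.12 Å at the transition state of the isopropyl member and N9-C5 at 2.23 Å and N3-C8 at 2.10 Å at the transition state of the vinyl member.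

Does the N3-C8 distance at the transition state go along with the barrier?

Among the eleven members, in every pair that differs in both, the lower barrier in electronic energy above the separated molecules at ωB97M-V/def2-TZVP//B3LYP-D3(BJ)/def2-SVP in the gas phase goes with the shorter N3-C8 distance at the transition state; in seven further pairs the barrier differs though that distance does not.

Now the N9-C5 distance.

Among the eleven members, in twenty-three of the twenty-four pairs that differ in both, the lower barrier in electronic energy above the separated molecules at ωB97M-V/def2-TZVP//B3LYP-D3(BJ)/def2-SVP in the gas phase goes with the longer N9-C5 distance at the transition state, in the other one with the shorter; in thirteen further pairs the barrier differs though that distance does not.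

One member deserves a separate look: pentafluorophenyl. Which of its two new bonds has come further? At the transition state of the pentafluorophenyl member, N3-C8 is further along than N9-C5.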